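`CC[C:1]#[N+:6][N-:4]C.CC(C)(C)[C:9]#[CH:5]>>CC[c:1]1[n:6][n:4](C)[c:9](C(C)(C)C)[cH:5]1`

`CC[C:1]#[N+:6][N-:4]C.c1ccc([C:9]#[CH:5])nc1>>CC[c:1]1[n:6][n:4](C)[c:9](-c2ccccn2)[cH:5]1`

The pair shown is made of two reactions of a single class: each time, from left to right as drawn, a 1,3-dipolar cycloaddition of a nitrile imine to an alkyne.

The tert-butyl member and the 2-pyridyl member share one partner on the left-hand side: a chain of C1, N6 and N4, with an ethyl group on C1, a methyl group on N4, a triple bond between C1 and N6, a positive formal charge on N6 and a negative one on N4. The other partner on the left-hand side is in each member an alkyne: C5 carries a hydrogen, and a triple bond joins it to C9. On the right-hand side of each member stands one molecule, a five-membered ring of C1, N6, N4, C9 and C5, with no formal charges. The new bonds are C1-C5 and N4-C9. The triple bonds C1-N6 and C5-C9 are lost, and each of these atom pairs remains joined by a ring bond. The one group changed is the substituent on C9: tert-butyl in the tert-butyl member, 2-pyridyl in the 2-pyridyl member. On both sides of each reaction it stands directly on C9, an atom whose bonds change. In the 2-pyridyl member, the group is attached through the ring carbon next to the pyridine nitrogen.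

The four numbers rest on the structures optimised in the gas phase; either member's reaction energy is a difference between the separate, relaxed molecules of the two sides: right-hand side less left-hand side; reaction energies are ranked with their signs, the more negative being the lower, and not ranked at 1.0 kcal/mol or less apart; what is compared throughout is the electronic reaction energy at B3LYP-D3(BJ)/def2-SVP.

The tert-butyl member has a reaction energy of -108.8 kcal/mol in the gas phase, the 2-pyridyl member one of -115.6 kcal/mol; the two differ by 6.8 kcal/mol, with the 2-pyridyl member the lower.

Taken in a conductor-like polarizable continuum model of acetonitrile, the reaction energy is -106.8 kcal/mol in the tert-butyl member's case and -111.5 kcal/mol in the 2-pyridyl member's: the 2-pyridyl member is lower in reaction energy by 4.7 kcal/mol.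

Run the 2-pyridyl member's reaction forwards and the tert-butyl member's backwards, on paper: the energy of that exchange is the 2-pyridyl member's reaction energy less the tert-butyl member's.

From the gas phase to the conductor-like model of acetonitrile, +2.0 kcal/mol is the shift of the tert-butyl member's reaction energy and +4.1 kcal/mol that of the 2-pyridyl member's; the difference was -6.8 kcal/mol and becomes -4.7 kcal/mol: a change of 2.1 kcal/mol.

Within the class (190 counted pairs from 199 reactions), one reaction energy shifts by 1.4 kcal/mol and a pair's difference by 0.6 kcal/mol (median sizes); in eight pairs out of ten the difference changes by 1.3 kcal/mol at most; 136 pairs can be ranked in the gas phase, and in the conductor-like model of acetonitrile the ranking is unchanged in 119, reversed in none and lost, as too close, in 17; this pair is one of the pairs counted for the class.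

If a further pair from the class is to be judged, no correction is applied: the difference in the gas phase is taken over in the conductor-like model of acetonitrile, and eight times out of ten that misses by 1.3 kcal/mol or less; the ranking is kept in 119 of 136 ranked pairs; single reaction energies are shifted at least twice as much, 1.4 kcal/mol against 0.6 kcal/mol in the median; the 1.3 kcal/mol reflects how the differences scatter, not how accurate the continuum model is.

Carried over unchanged, this pair's difference would be off by 2.1 kcal/mol, outside the 1.3 kcal/mol allowed; and the 2-pyridyl member keeps the lower reaction energy from the gas phase to the conductor-like model of acetonitrile.

How often such an estimate holds was counted on some computed cases of the class; for further cases it may hold less often.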